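Look at the board with me: what sits on the reacting atoms of this step? `FC(F)(F)[C:8]#[N+:1][O-:7].C[C:4](C)=[N:6]C(F)(F)F>>C[C:4]1(C)[O:7][N:1]=[C:8](C(F)(F)F)[N:6]1C(F)(F)F`. As drawn, from left to right, this step is a 1,3-dipolar cycloaddition of a nitrile oxide to an imine.

Start with the nitrile oxide. C8 carries a trifluoromethyl group, and its other neighbour is N1, which in turn holds O7. N1 has a formal positive charge and O7 a formal negative one. And the imine? Its C4 carries two methyl groups, its N6 carries a trifluoromethyl group, and C4 and N6 share a double bond.

What do you find on the right? One molecule, a five-membered ring that runs C4, O7, N1, C8, N6 and back to C4. Which bonds are new? Two of them: C8-N6 forms, joining the nitrile oxide carbon to the imine nitrogen, and O7-C4 forms, joining the oxygen to the imine carbon. Which bonds are gone? As drawn, none breaks. C8-N1 is a triple bond on the left and a double bond on the right, and N6-C4 drops to a single bond. What has become of the formal charges? Neither N1 nor O7 carries one in the ring. Now look at the two atoms that met a new partner from the imine side. C4 is bonded to two methyl groups, to O7 and to N6. N6 is bonded to three carbons: C4, C8 and the carbon of its trifluoromethyl group.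

Each reaction energy is taken between the separate, relaxed molecules of the two sides; all energies are electronic energies in the gas phase; both levels are run on one set of geometries, from B3LYP-D3(BJ)/def2-SVP. From M06-2X/def2-TZVP to ωB97M-V/def2-TZVP this step's reaction energy goes from -43.7 kcal/mol to -45.7 kcal/mol: the reaction energy shifts by -2.0 kcal/mol. Over 74 counted steps of this class, the median shift is -2.8 kcal/mol and eight of ten fall between -3.5 kcal/mol and -1.8 kcal/mol; this step is among those counted and lies inside that span. For a further step in this class, the estimate of the reaction energy at ωB97M-V/def2-TZVP is the value at M06-2X/def2-TZVP less 2.8 kcal/mol, give or take 1.0 kcal/mol (how far that span reaches from its median); the margin is on the shift between the two levels alone, not on how accurate either level is. This step by the rule: -43.7 kcal/mol less 2.8 kcal/mol comes to -46.5 kcal/mol; at ωB97M-V/def2-TZVP the calculation gives -45.7 kcal/mol, 0.8 kcal/mol away, inside the margin.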